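How high is the barrier for this step, and how far does the number depend on the level of theory?

Start with the step as drawn, `C[Si](C)(C)/[C:7](=[CH:9]/[C:1](Cl)=[CH2:5])[CH3:4]>>C[Si](C)(C)[C:7](/[CH:9]=[C:1](/Cl)[CH3:5])=[CH2:4]`: the bond to be made is H4-C5, and the bond to be broken is H4-C4. Now read the chain between them. C4 is the methyl carbon on C7, and C7 also carries the trimethylsilyl group. C5 is the methylene end on C1, and C1 also carries the chlorine. C9 stands between C7 and C1, so H4 has to pass from one end of the carbon chain C4, C7, C9, C1, C5 to the other. In the drawn structures, C7-C9 drops to a single bond and C4-C7 rises to a double bond; C1-C5 drops to a single bond and C9-C1 rises to a double bond. The step drawn here, read from left to right, is a [1,5]-sigmatropic hydrogen shift.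

The saddle point and the minima on both sides were optimised at B3LYP-D3(BJ)/def2-SVP in gas phase, and every other level here is a single point on those structures. That leaves three questions. How high is the saddle point at the geometry's own level? What do the other levels give? And how far does each of them lie from the geometry's own number?

What follows is electronic energy at B3LYP-D3(BJ)/def2-SVP in the gas phase, with each barrier counted from the reactant at its lowest located minimum, wherever nothing else is named. On that footing, the calculation finds a 32.2 kcal/mol barrier in electronic energy above the reactant at its lowest located minimum at B3LYP-D3(BJ)/def2-SVP in the gas phase. A single point with the dispersion term switched off comes to a 32.6 kcal/mol barrier in electronic energy above the reactant at its lowest located minimum at B3LYP/def2-SVP//B3LYP-D3(BJ)/def2-SVP in the gas phase. Changing the basis set brings a 33.6 kcal/mol barrier in electronic energy above the reactant at its lowest located minimum at B3LYP-D3(BJ)/6-31G(d)//B3LYP-D3(BJ)/def2-SVP in the gas phase. The next level on the list of functionals gives a 31.4 kcal/mol barrier in electronic energy above the reactant at its lowest located minimum at PBE0-D3(BJ)/def2-TZVP//B3LYP-D3(BJ)/def2-SVP in the gas phase. The final single point arrives at a 36.6 kcal/mol barrier in electronic energy above the reactant at its lowest located minimum at ωB97M-V/def2-TZVP//B3LYP-D3(BJ)/def2-SVP in the gas phase.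

Now the two ends of the path, level by level. The geometry's own level has a -1.2 kcal/mol reaction energy in electronic energy between the reactant and the product, each at its lowest located minimum at B3LYP-D3(BJ)/def2-SVP in the gas phase. With the dispersion term switched off, the entry is a -1.2 kcal/mol reaction energy in electronic energy between the reactant and the product, each at its lowest located minimum at B3LYP/def2-SVP//B3LYP-D3(BJ)/def2-SVP in the gas phase. The change of basis set brings a -1.4 kcal/mol reaction energy in electronic energy between the reactant and the product, each at its lowest located minimum at B3LYP-D3(BJ)/6-31G(d)//B3LYP-D3(BJ)/def2-SVP in the gas phase. The remaining two levels give a -1.3 kcal/mol reaction energy in electronic energy between the reactant and the product, each at its lowest located minimum at PBE0-D3(BJ)/def2-TZVP//B3LYP-D3(BJ)/def2-SVP in the gas phase and a -1.3 kcal/mol reaction energy in electronic energy between the reactant and the product, each at its lowest located minimum at ωB97M-V/def2-TZVP//B3LYP-D3(BJ)/def2-SVP in the gas phase.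

That leaves the distance of each barrier from the geometry's own level, taken in the same order. Begin with the dispersion term: at B3LYP-D3(BJ)/def2-SVP, in electronic energy, the D3(BJ) dispersion term moves the barrier, counted from the reactant at its lowest located minimum, by 0.4 kcal/mol: the two values count as about the same. For the change of basis set, from B3LYP-D3(BJ)/def2-SVP to B3LYP-D3(BJ)/6-31G(d)//B3LYP-D3(BJ)/def2-SVP the barrier, counted from the reactant at its lowest located minimum, rises by 1.4 kcal/mol; both barriers are in electronic energy in the gas phase. Next in line, from B3LYP-D3(BJ)/def2-SVP to PBE0-D3(BJ)/def2-TZVP//B3LYP-D3(BJ)/def2-SVP the barrier, counted from the reactant at its lowest located minimum, moves by 0.8 kcal/mol: the two values count as about the same; both barriers are in electronic energy in the gas phase. And for the final single point, from B3LYP-D3(BJ)/def2-SVP to ωB97M-V/def2-TZVP//B3LYP-D3(BJ)/def2-SVP the barrier, counted from the reactant at its lowest located minimum, rises by 4.4 kcal/mol; both barriers are in electronic energy in the gas phase.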